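On the left of `Fc1c(F)c(F)c([C:9](=[O:3])[CH2:4][B:8]2OCCCO2)c(F)c1F>>Fc1c(F)c(F)c([C:9]([O:3][B:8]2OCCCO2)=[CH2:4])c(F)c1F`, the reacting atoms make a chain: O3 is double-bonded to C9, C9 is bonded to C4, and C4 is bonded to B8. C9 is the ketone carbon, and its other bond goes to a pentafluorophenyl ring, with fluorine on all five free ring carbons, including both carbons next to the point of attachment. C4 is a methylene carbon, with two hydrogens, and it links the ketone carbon to boron. B8 stands in a six-membered ring made up of boron, two oxygens and three methylene carbons, the cyclic ester of a boronic acid with propane-1,3-diol. As drawn, B8 has three bonds, to two ring oxygens and to C4. No atom in the drawing carries a formal charge. The step drawn here, read from left to right, is a 1,3-shift of boron from carbon to oxygen in an alpha-boryl ketone. In this shift, B8-O3 forms and B8-C4 breaks. C4-C9 rises to a double bond, and C9-O3 drops to a single bond. The product has a new terminal methylene group: C4 now bears two hydrogens and a double bond to C9. O3 now bridges C9 and B8, and B8 bears three oxygens and no carbon. On geometries from B3LYP-D3(BJ)/def2-SVP throughout: electronic energies in the gas phase, with barriers from the reactant at its lowest located minimum. This step's barrier reads 30.3 kcal/mol at B3LYP-D3(BJ)/def2-SVP and 31.9 kcal/mol at B3LYP-D3(BJ)/def2-TZVP, a move by +1.6 kcal/mol. The moves of 88 steps computed alike in its class have the median +1.4 kcal/mol; eight of ten are found in the span from +0.6 kcal/mol to +1.8 kcal/mol: this step lies inside that span. For a next step of this class computed alike, add the class's median to its barrier at B3LYP-D3(BJ)/def2-SVP and allow 0.8 kcal/mol either way for the barrier at B3LYP-D3(BJ)/def2-TZVP: for eight of ten or more of the counted steps the allowance was enough. With nothing added this step's barriers at B3LYP-D3(BJ)/def2-SVP and at B3LYP-D3(BJ)/def2-TZVP lie 1.6 kcal/mol apart; the median puts the sum at 31.7 kcal/mol, a distance of 0.2 kcal/mol: within the allowance. This step is one of the 88 steps counted.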